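The forecaster could see the two drawn structures, the list of bonds that change, and the method to be used. It could see no energy, no length and no geometry of the saddle point.

What do the structures themselves say? The reactant `C[c:8]1[cH:3][n:4](C)[cH:6][n:5]1` is a five-membered ring with two nitrogens, and C6 stands between N4 and N5. In the product `C/[N:4]=[CH:3]/[C@:8]1(C)[CH:6]=[N:5]1` a three-membered ring is left, made of C8, N5 and C6. For that, C6-C8 forms and N4-C6 breaks. N4 and C3 end up outside the small ring, as an imine arm on C8, and C8 also keeps its methyl group. With labels the step is `C[c:8]1[n:5][cH:6][n:4](C)[cH:3]1>>C[C@:8]1(/[CH:3]=[N:4]/C)[N:5]=[CH:6]1`.

How high should the climb be? The forecaster reasoned that the reactant would give up the delocalisation of its five-membered ring. It expected the small ring with its double bond to be costly, with only the imine arm as compensation. The forecaster thought that nothing from outside would help C6 across. The two methyl groups, it reasoned, should matter only slightly. A very high barrier was expected, for a step that should itself cost much energy.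

Where should the saddle point lie? The forecaster argued that a step so costly should have a transition state like the product. It expected the new carbon-carbon bond to be largely made there, and it expected the ring carbon-nitrogen bond to be stretched but still partly intact.

What geometry does the calculation find? At the saddle point the reacting atoms form a ring of four, and the calculation gives lengths of 1.89 Å for C6-C8 and 2.15 Å for N4-C6 at the transition state. For reference, it gives N4-C6 at 1.37 Å at the reactant end of the path and C6-C8 at 1.46 Å at the product end of the path. The vibration that carries the molecule across has a single imaginary frequency of 694i cm-1.

How far have the two bonds changed? A convention is needed here: bond orders are Wiberg bond orders in the IAO basis and charges are IAO charges, at B3LYP-D3(BJ)/def2-SVP. The calculation gives C6-C8 with a bond order of 0.42 at the transition state and N4-C6 with a bond order of 0.33. On the scale of progress, C6-C8 has covered 43% of the way to its product bond order, while N4-C6 has covered 74% of the way to its product bond order. As for the sequence, along the path C6-C8 lags behind N4-C6, and the path runs in one stage. On average, the two forming and breaking bonds have made 59% of their change in bond order on average at the transition state.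

What does the crossing cost? Another convention comes in: unless something else is named, an energy here is an electronic energy at ωB97M-V/def2-TZVP on geometries from B3LYP-D3(BJ)/def2-SVP in the gas phase, and a barrier is counted from the minimum at the reactant end of the path. The calculation gives a barrier of 109.6 kcal/mol in electronic energy above the minimum at the reactant end of the path at ωB97M-V/def2-TZVP//B3LYP-D3(BJ)/def2-SVP in the gas phase. The product end of the step shows a reaction energy of 59.3 kcal/mol in electronic energy between the minima at the two ends of the path at ωB97M-V/def2-TZVP//B3LYP-D3(BJ)/def2-SVP in the gas phase.

Now the verdicts, item by item. On the barrier: the blind forecast of 82.0 kcal/mol for the barrier in electronic energy above the minimum at the reactant end of the path at ωB97M-V/def2-TZVP//B3LYP-D3(BJ)/def2-SVP in the gas phase came out 27.6 kcal/mol too low. On the place of the saddle point along the path: the blind forecast that the transition state would be late does not hold: the transition state is central. On the forming bond: the blind forecast of 1.80 Å for C6-C8 at the transition state came out 0.09 Å too short, which counts as a hit. On the breaking bond: the forecast of 1.98 Å for N4-C6 came out 0.17 Å too short.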